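`[CH2:4]=[N+:7]=[N-:2].Fc1ccc([C:6](c2ccccc2)=[S:8])cc1`

As drawn, the reacting carbon of the diazo compound is a bare methylene group, C4, and the thiocarbonyl carbon C6 carries a phenyl ring and a para-fluorophenyl ring: `[CH2:4]=[N+:7]=[N-:2].Fc1ccc([C:6](c2ccccc2)=[S:8])cc1>>Fc1ccc([C@:6]2(c3ccccc3)[N:2]=[N:7][CH2:4][S:8]2)cc1`. The step drawn here, read from left to right, is a 1,3-dipolar cycloaddition of a diazo compound to a thiocarbonyl group. The other way round in which these two partners could join is not computed here, so this calculation says nothing on which way round is preferred.

On the left stand two separate molecules, each neutral overall. Diazomethane is a chain of three heavy atoms, C4, N7 and N2, drawn with a formal positive charge on the central N7 and a formal negative charge on the terminal N2. Its partner is a diaryl thioketone, with sulfur S8 doubly bonded to C6. On the right stands one molecule with no formal charges anywhere, and its five-membered ring holds one sulfur, two nitrogen and two carbon atoms.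

Two bonds form: C4-S8 joins the methylene carbon to sulfur, and N2-C6 joins the terminal nitrogen to the carbon bearing the two aryl rings. No pair of atoms bonded on the left is drawn apart on the right. C4-N7 drops to a single bond, and S8-C6 drops to a single bond. S8 has one neighbour on the left and two on the right, and N2 likewise. C6 has three neighbours on the left and four on the right, all four different, which makes it a stereocentre; the product is drawn as one configuration at that carbon.

In this class two molecules become one; for both reaction energies the reactant side's energy is taken off the product side's: a difference between the separate, relaxed molecules of the two sides; the geometries, the harmonic frequencies and the energies all come from one level, B3LYP-D3(BJ)/def2-SVP in the gas phase. A correction of +3.7 kcal/mol leads from this step's reaction energy of -22.5 kcal/mol in electronic energy to -18.8 kcal/mol with zero-point energy. Zero-point energy is what vibrations hold even at absolute zero; one molecule made from two has more vibrations than the two had together. Over all 22,029 computed steps in which two molecules become one, whatever their class, none larger than 28 non-hydrogen atoms, the corrections centre on a median of +4.5 kcal/mol, with four in five between +3.4 kcal/mol and +5.6 kcal/mol; without a class to go by, the estimate is the electronic reaction energy plus 4.5 kcal/mol, give or take 1.1 kcal/mol. That count is mostly of cycloadditions, though, and a whole class of any kind can lie outside its margin. Set apart as this class, 71 counted steps show a median correction of +4.0 kcal/mol, with +3.4 kcal/mol to +4.7 kcal/mol for four in five; this step lies inside that range. With the class known, add 4.0 kcal/mol to a further step's electronic reaction energy to get the one with zero-point energy, with a margin of 0.7 kcal/mol, as far as that range reaches from the median; such a margin covers the correction alone and says nothing of how accurate either reaction energy is. On this step the coarser rule gives -18.0 kcal/mol against -18.8 kcal/mol computed: 0.8 kcal/mol apart, inside the coarser rule's margin of 1.1 kcal/mol. With the class's median instead, -22.5 kcal/mol plus 4.0 kcal/mol makes -18.5 kcal/mol, 0.3 kcal/mol away from the computed -18.8 kcal/mol, inside the class's margin of 0.7 kcal/mol; here the class's rule comes nearer. On the same geometries the more reliable ωB97M-V/def2-TZVP gives this step an electronic reaction energy of -30.1 kcal/mol.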